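`FC(F)(F)[C:7]1=[CH:5][C@@H:8](C2CC2)[O:4]1>>FC(F)(F)[C:7](/[CH:5]=[CH:8]/C1CC1)=[O:4]`

`COc1cccc([C@H:8]2[CH:5]=[C:7](C(F)(F)F)[O:4]2)c1>>COc1cccc(/[CH:8]=[CH:5]/[C:7](C(F)(F)F)=[O:4])c1`

Each of the two reactions drawn here, read from left to right, is a four-electron ring opening of a 2H-oxete.

The single change between the two structures is the group on C8: the cyclopropyl member carries a cyclopropyl ring there, and the 3-methoxyphenyl member carries a phenyl ring with a methoxy group at its meta position. Apart from this group, the two reactants are drawn alike. Each is a four-membered ring of one oxygen and three carbons, closed in the sequence O4, C7, C5, C8. C7 and C5 share the ring's double bond. C7 also bears a trifluoromethyl group, C5 bears one hydrogen, and C8 is a saturated stereocentre that bears one hydrogen and the varied group.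

In both reactions, O4-C8 breaks and the ring opens. No bond forms between atoms that were previously unconnected. O4-C7 rises to a double bond, C5-C8 rises to a double bond, and C7-C5 drops to a single bond. The varied group stands directly on C8, one of the two atoms of the breaking bond, while the trifluoromethyl group stands on C7, at the other end of the O4-C7 unit.

Each product is an open-chain trifluoromethyl ketone, with O4 as the carbonyl oxygen and C7 as the carbonyl carbon. C7 is joined to C5, and the C5-C8 double bond is drawn trans, with the varied group on C8 at the end of the chain.

Electronic energy and the gas phase apply to every barrier here; for either member a barrier is the height above the reactant at its lowest located minimum; no lower barrier is named where the two lie within 1.0 kcal/mol; both levels use one set of geometries, optimised at B3LYP-D3(BJ)/def2-SVP.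

At B3LYP-D3(BJ)/def2-SVP one finds a barrier of 17.5 kcal/mol for the cyclopropyl member and of 15.4 kcal/mol for the 3-methoxyphenyl member: the two lie 2.1 kcal/mol apart, and the 3-methoxyphenyl member has the lower barrier.

At ωB97M-V/def2-TZVP, the cyclopropyl member has a barrier of 20.4 kcal/mol and the 3-methoxyphenyl member one of 19.6 kcal/mol: 0.8 kcal/mol apart, and so too close to call.

The cyclopropyl member's barrier moves by +2.9 kcal/mol from B3LYP-D3(BJ)/def2-SVP to ωB97M-V/def2-TZVP, the 3-methoxyphenyl member's by +4.2 kcal/mol; taken as the 3-methoxyphenyl member's barrier less the cyclopropyl member's, the gap is -2.1 kcal/mol at B3LYP-D3(BJ)/def2-SVP and -0.8 kcal/mol at ωB97M-V/def2-TZVP, a move of 1.3 kcal/mol.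

Among 367 counted pairs that 263 reactions of the class form, a barrier's move has a median size of 3.5 kcal/mol, a gap's move one of 0.3 kcal/mol, and eight of ten gaps move by no more than 1.5 kcal/mol; 295 of the pairs have a gap that is called at B3LYP-D3(BJ)/def2-SVP: at ωB97M-V/def2-TZVP the order is kept in 278 of these, turned round in none and too close to call in 17; this pair is among those counted.

Where a further pair of the class comes in, the gap at ωB97M-V/def2-TZVP is estimated as the gap at B3LYP-D3(BJ)/def2-SVP, plus or minus 1.5 kcal/mol in eight cases of ten; a single barrier is another matter: its median move, 3.5 kcal/mol, is at least twice the gap's, 0.3 kcal/mol; none of these numbers says how accurate either level is.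

For this pair the gap's move is 1.3 kcal/mol: within the 1.5 kcal/mol that covers eight cases of ten; the 3-methoxyphenyl member has the lower barrier at B3LYP-D3(BJ)/def2-SVP; at ωB97M-V/def2-TZVP the two are too close to call.

How often such an estimate holds was counted on some computed cases of the class; for further cases it may hold less often.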